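What the forecaster had in front of it: the structures, the bonds that change, the level, the medium and the question asked, with no number of the calculation anywhere. These notes start from that same drawing.

The reaction as drawn: `CCC[C:6]#[N+:2][S-:9].c1csc([C:1]#[CH:5])c1>>CCC[c:6]1[n:2][s:9][cH:5][c:1]1-c1cccs1`.

The step drawn here, read from left to right, is a 1,3-dipolar cycloaddition of a nitrile sulfide to an alkyne.

Partner A is `CCC[C:6]#[N+:2][S-:9]`, which bears N2, C6 and S9, and partner B is `[CH:5]#[C:1]c1cccs1`, which bears C1 and C5.

Partner A is drawn with a formal positive charge on N2 and a formal negative charge on S9, and its propyl group sits on C6. Partner B carries its sulfur-containing ring on C1, and C5 carries a hydrogen. C6-N2 and C1-C5 are both triple bonds as drawn. Two bonds form, C6-C1 and S9-C5, so a ring closes. The product `CCCc1nscc1-c1cccs1` has a five-membered ring with a propyl group on it, and a second five-membered ring is attached to that ring.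

The forecaster would have to name four things from this: a free-energy barrier, a length for each forming bond, and a place for the transition state along the path.

Place on the path comes first. The forecaster reasoned that two new bonds, formed in a single step, should make the step strongly exergonic. It reasoned too that both triple bonds would end up as ring double bonds. It expected the transition state to sit well before the product, in the early region of the path.

Then the lengths. The forecaster pictured sulfur as large and soft. It expected a contact to sulfur to run longer than a carbon-carbon contact at the same degree of bonding. It expected the S9-C5 distance at the saddle point to exceed the C6-C1 distance.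

Then the barrier. The forecaster thought of partner A as a fragile dipole of high energy. It reasoned that the free-energy barrier should owe its height mainly to the translational and rotational entropy lost when two molecules come together. It judged that conjugation of the ring at C1 should cost a little in planarity, and that the activation of the alkyne should pay that cost back.

Now the calculation, beginning with the saddle point. It has a single imaginary frequency of 393i cm-1, and along the path the bonds change in one stage.

Take the carbon-carbon contact: the optimised structure has C6-C1 measuring 2.39 Å at the transition state. The forecast of 2.25 Å for C6-C1 was 0.14 Å too short, which counts as a hit.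

For the contact to sulfur, the same geometry shows S9-C5 measuring 2.53 Å. The forecast of 2.55 Å for S9-C5 was 0.02 Å too long, which counts as a hit.

For scale, the geometry on the far side has C6-C1 measuring 1.45 Å at the product end of the path and S9-C5 measuring 1.72 Å.

What does the motion over the saddle look like? C6-C1 makes up 75% of the stretching of the two forming bonds in the imaginary mode, and S9-C5 makes up 25% of the stretching of the two forming bonds in the imaginary mode.

Next the bonding itself: bond orders are Wiberg bond orders in the IAO basis and charges are IAO charges, at B3LYP-D3(BJ)/def2-SVP. The saddle point has a bond order of 0.21 for C6-C1 at the transition state and a bond order of 0.31 for S9-C5. The two drawn triple bonds stand at a bond order of 2.23 for C6-N2 and a bond order of 2.50 for C1-C5, in the same structure.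

How far along is that, in terms of the whole path? C6-C1 has made 18% of its change in bond order, and S9-C5 has made 25% of its change in bond order. The two forming bonds have made 21% of their change in bond order on average, and the calculation has a synchronicity of 0.83 at the transition state. The blind forecast that the transition state would be early holds: the transition state is early.

What about charge between the partners? Partner A has given up 0.13 e of charge at the transition state, and partner B has taken up 0.13 e of charge at the transition state. On the dipole's sulfur end the calculation has S9 with a charge of -0.15 e at the reactant end of the path and S9 with a charge of 0.05 e at the transition state. As for the frontier orbitals of the separate partners, the gap from the HOMO of partner B to the LUMO of partner A at B3LYP-D3(BJ)/def2-SVP, 6.1 eV, is larger than the gap from the HOMO of partner A to the LUMO of partner B at B3LYP-D3(BJ)/def2-SVP, 4.4 eV.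

That leaves the energies. What follows is free energy (harmonic, 1 M) at ωB97M-V/def2-TZVP on geometries from B3LYP-D3(BJ)/def2-SVP in the gas phase wherever nothing else is named, with each barrier counted from the separated molecules. The step as a whole comes to a -68.0 kcal/mol reaction energy in free energy (harmonic, 1 M) between the separate, relaxed molecules of the two sides at ωB97M-V/def2-TZVP//B3LYP-D3(BJ)/def2-SVP in the gas phase.

And how high is the climb? On the geometries optimised at B3LYP-D3(BJ)/def2-SVP, the saddle point's and those of the minima on both sides, the barrier in free energy (harmonic, 1 M) above the separated molecules in the gas phase comes to 16.7 kcal/mol at B3LYP-D3(BJ)/def2-SVP, 19.4 kcal/mol at B3LYP-D3(BJ)/def2-TZVP, 18.1 kcal/mol at PBE0-D3(BJ)/def2-TZVP, 20.7 kcal/mol at ωB97X-D/def2-SVP and 21.3 kcal/mol at ωB97M-V/def2-TZVP. The blind forecast of 21.0 kcal/mol for the barrier in free energy (harmonic, 1 M) above the separated molecules at ωB97M-V/def2-TZVP//B3LYP-D3(BJ)/def2-SVP in the gas phase was 0.3 kcal/mol too low, which counts as a hit.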